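The bonds to be made and broken are read off the reaction as drawn: `CC(=O)[C:6]#[N+:8][S-:5].C1COC([C:7]#[N:9])O1>>CC(=O)[c:6]1[n:8][s:5][c:7](C2OCCO2)[n:9]1`. As drawn, from left to right, this step is a 1,3-dipolar cycloaddition of a nitrile sulfide to a nitrile. The new bonds are C6-N9 and S5-C7, and each of them runs from one partner to the other. No bond is drawn as breaking outright: every atom that is bonded in a reactant stays bonded to the same neighbours in the product, and the two reactants are simply joined at two places.

The three-atom partner is `CC(=O)[C:6]#[N+:8][S-:5]`, a chain of C6, N8 and S5. C6 is joined to N8 by a triple bond, and N8 carries the formal positive charge. S5 is joined to N8 by a single bond, carries the formal negative charge and has no other neighbour. The ends of this chain are C6 and S5, and these are the two atoms that take up new bonds. C6 bears an acetyl group: its carbonyl carbon is bonded directly to C6 and carries a methyl group and the carbonyl oxygen.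

The two-atom partner is `[N:9]#[C:7]C1OCCO1`, in which C7 and N9 are joined by a triple bond. N9 is the terminal atom and bears no substituent. C7 bears a dioxolane ring through the ring's acetal carbon, which carries two ring oxygens and one hydrogen. C6 meets N9, and S5 meets C7.

The product `CC(=O)[c:6]1[n:8][s:5][c:7](C2OCCO2)[n:9]1` holds a five-membered thiadiazole ring and has no formal charges. Going round this ring from C6, the atoms are N8, S5, C7 and N9, and N9 closes back on C6. The nitrogen-sulfur bond of the first partner remains in the ring. C6-N8 and N9-C7 are triple bonds in the reactants, and in a localised drawing of the ring each is a double bond. The acetyl group stays on C6 and the dioxolane ring stays on C7, so N9 stands between the two substituted ring carbons. The bonds of the acetyl group and of the dioxolane ring stand outside those that form.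

Counted from the complex of the two partners, the energies are electronic, at B3LYP-D3(BJ)/def2-SVP in the gas phase; how far a bond has come is measured by the share made of its change in Wiberg bond order from end to end of the path. This step's barrier is 10.5 kcal/mol and its reaction energy -45.0 kcal/mol. At the saddle point C6-N9 measures 2.16 Å (bond order 0.25) and S5-C7 measures 2.58 Å (bond order 0.25). The 61 steps of its class, computed alike, have a median of 19% for how far the two forming bonds have come at the saddle point, and eight of ten lie between 17% and 22%; here it is 20% on the mean: this step lies inside that span. Cut in two at their median reaction energy, -51.8 kcal/mol, these steps part so: the more downhill half has its saddle points at a median of 18%, the other half at 20%: in this class the bonds have come less far at the saddle points of the more downhill steps; this step is of the less downhill half. Three classes, computed alike and ordered by their median reaction energies, each with that median and, behind it, the median of how far the bonds have come at its saddle points: this step's class, 61 steps: -51.8 kcal/mol, 19%; an uncatalysed four-centre hydrosilylation of an imine, 48 steps: -28.6 kcal/mol, 46%; a retro-Diels-Alder loss of an alkyne from a 7-oxanorbornadiene to a furan, 224 steps: +11.2 kcal/mol, 60%. Within 3 points of the median of this step's class: there lie eight of ten or more of its steps, and so much a next step of the class has to allow for; less far the more downhill that next step is. For steps of this kind the more reliable ωB97M-V/def2-TZVP puts the reaction energy about 8 kcal/mol lower than B3LYP-D3(BJ)/def2-SVP does, which would make it about -53 kcal/mol for this step. At ωB97M-V/def2-TZVP the median reaction energy for this step's class would be about -60 kcal/mol in place of -51.8 kcal/mol.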